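The question is what number "the barrier" of the step below stands for, given that one saddle point can be quoted in several correct ways.

The structures as drawn are `CC(=O)[N-:7]/[N+:3](C)=[N:6]/C1CC1.C[CH:2]=[CH2:4]>>CC(=O)[N:7]1[N:3](C)[N:6](C2CC2)[CH2:4][C@@H:2]1C`. In the azimine, N7 carries the negative charge and an acetyl group, N3 carries the positive charge and a methyl group, and N6 carries a cyclopropyl group. In the alkene, C2 carries a methyl group and C4 is the methylene end. Two bonds form, N6-C4 and N7-C2. N6-N3 and C4-C2 each drop to a single bond. The transition state has the exo shape. As drawn, from left to right, this step is a 1,3-dipolar cycloaddition of an azimine to an alkene.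

How high does the saddle point stand? How does that height move from one kind of energy to the next? From which zero is it counted?

Energies are given in electronic energy at ωB97M-V/def2-TZVP//B3LYP-D3(BJ)/def2-SVP in the gas phase, unless something else is named, and a barrier is counted from the separated molecules. For this saddle point the calculation finds a barrier in electronic energy above the separated molecules at ωB97M-V/def2-TZVP//B3LYP-D3(BJ)/def2-SVP in the gas phase that comes to 12.9 kcal/mol. Zero-point energy is the vibrational energy that a molecule retains at absolute zero. With that term included, the step has a barrier in electronic energy with zero-point energy above the separated molecules at ωB97M-V/def2-TZVP//B3LYP-D3(BJ)/def2-SVP in the gas phase that comes to 14.7 kcal/mol. The enthalpy gives a barrier in enthalpy above the separated molecules at ωB97M-V/def2-TZVP//B3LYP-D3(BJ)/def2-SVP in the gas phase that comes to 13.8 kcal/mol. The free energy then yields a barrier in free energy (harmonic, 1 atm) above the separated molecules at ωB97M-V/def2-TZVP//B3LYP-D3(BJ)/def2-SVP in the gas phase that comes to 29.0 kcal/mol. Going from electronic energy to free energy (harmonic, 1 atm) at B3LYP-D3(BJ)/def2-SVP in the gas phase raises the barrier, counted from the separated molecules, by 16.1 kcal/mol. The treatment of the low modes is the next choice, and it gives a barrier in free energy (low modes after Grimme, 1 atm) above the separated molecules at ωB97M-V/def2-TZVP//B3LYP-D3(BJ)/def2-SVP in the gas phase that comes to 28.4 kcal/mol. The standard state is the remaining choice, where a barrier in free energy (harmonic, 1 M) above the separated molecules at ωB97M-V/def2-TZVP//B3LYP-D3(BJ)/def2-SVP in the gas phase that comes to 27.1 kcal/mol stands beside a barrier in free energy (low modes after Grimme, 1 M) above the separated molecules at ωB97M-V/def2-TZVP//B3LYP-D3(BJ)/def2-SVP in the gas phase that comes to 26.5 kcal/mol.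

From where is the barrier counted? Up to here the zero has been the separated molecules. The two partners also form a complex, and from that minimum the calculation places a barrier in electronic energy above the complex of the two partners at ωB97M-V/def2-TZVP//B3LYP-D3(BJ)/def2-SVP in the gas phase that comes to 18.8 kcal/mol. The free-energy counterpart is a barrier in free energy (low modes after Grimme, 1 M) above the complex of the two partners at ωB97M-V/def2-TZVP//B3LYP-D3(BJ)/def2-SVP in the gas phase that comes to 22.0 kcal/mol.

How far apart do the two zeros lie? Counted from the complex of the two partners the barrier in electronic energy at B3LYP-D3(BJ)/def2-SVP in the gas phase is 7.8 kcal/mol higher than counted from the separated molecules. One caution: in a basis of this size each partner borrows the other's basis functions once the two are close, which lowers the complex and the transition state by a few kcal/mol against the separated molecules (basis-set superposition).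

Where does the step lead? The product `CC(=O)N1[C@@H](C)CN(C2CC2)N1C` holds a five-membered ring made of the three nitrogen atoms and the two alkene carbons. The step has a reaction energy of -29.4 kcal/mol in electronic energy between the minima at the two ends of the path at B3LYP-D3(BJ)/def2-SVP in the gas phase. The path has a reaction energy of -34.2 kcal/mol in electronic energy between the minima at the two ends of the path at ωB97M-V/def2-TZVP//B3LYP-D3(BJ)/def2-SVP in the gas phase.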